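`CO[Si:3]C.CCC[SiH:8](C)C`

Student: When people quote "the barrier" for a step like this one, which number do they actually mean?

Tutor: They can mean several numbers, all correct, for one and the same saddle point. Let us start with the two molecules and work toward the energies. The atom Si3 carries a methoxy group and a methyl group, and nothing else as drawn. The atom Si8 carries a propyl group, two methyl groups and the hydrogen H8. Here is the reaction: `CO[Si:3]C.CCC[SiH:8](C)C>>CCC[Si:8](C)(C)[Si@@H:3](C)OC`. Reading across the arrow, Si3-Si8 forms, Si3-H8 forms, and Si8-H8 breaks. So Si3 ends with four neighbours: the methoxy group, the methyl group, the former H8 and Si8.

As drawn, from left to right, this step is an insertion of a silylene into the Si-H bond of a hydrosilane.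

Your question now falls into parts. How high is the saddle point in bare electronic energy? Where does it stand as each further term joins in? What does the choice of standard state do? And where does the step lead?

For what comes below, unless the sentence names something else, read every energy as electronic energy at ωB97M-V/def2-TZVP on geometries from B3LYP-D3(BJ)/def2-SVP in the gas phase and every barrier as measured from the separated molecules. The bare electronic energy is the natural place to start, and here the saddle point stands at a barrier of 6.5 kcal/mol at ωB97M-V/def2-TZVP//B3LYP-D3(BJ)/def2-SVP in the gas phase, in electronic energy, above the separated molecules. Zero-point energy is the next term to bring in, and the calculation places the saddle point at a barrier of 7.8 kcal/mol at ωB97M-V/def2-TZVP//B3LYP-D3(BJ)/def2-SVP in the gas phase, in electronic energy with zero-point energy, above the separated molecules. Enthalpy comes next, with a barrier of 7.1 kcal/mol at ωB97M-V/def2-TZVP//B3LYP-D3(BJ)/def2-SVP in the gas phase, in enthalpy, above the separated molecules. Free energy is the next kind of number, and for this step the calculation arrives at a barrier of 21.4 kcal/mol at ωB97M-V/def2-TZVP//B3LYP-D3(BJ)/def2-SVP in the gas phase, in free energy (harmonic, 1 atm), above the separated molecules.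

The treatment of low modes after Grimme gives each vibration an entropy between that of a harmonic oscillator and that of a free rotor, closer to the rotor the softer the vibration, while zero-point energy and enthalpy stay harmonic. With that treatment in place, the saddle point stands at a barrier of 21.6 kcal/mol at ωB97M-V/def2-TZVP//B3LYP-D3(BJ)/def2-SVP in the gas phase, in free energy (low modes after Grimme, 1 atm), above the separated molecules.

The standard state is the last choice on our list. The harmonic treatment then gives a barrier of 19.5 kcal/mol at ωB97M-V/def2-TZVP//B3LYP-D3(BJ)/def2-SVP in the gas phase, in free energy (harmonic, 1 M), above the separated molecules. The Grimme treatment at that same standard state gives a barrier of 19.7 kcal/mol at ωB97M-V/def2-TZVP//B3LYP-D3(BJ)/def2-SVP in the gas phase, in free energy (low modes after Grimme, 1 M), above the separated molecules.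

Now to where the step leads. The path ends with a -35.2 kcal/mol reaction energy at B3LYP-D3(BJ)/def2-SVP in the gas phase, in electronic energy, between the minima at the two ends of the path. The calculation also gives a -34.1 kcal/mol reaction energy at ωB97M-V/def2-TZVP//B3LYP-D3(BJ)/def2-SVP in the gas phase, in electronic energy, between the minima at the two ends of the path.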